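`C=[C:2]1N[C@H:6]([OH:3])[C@:9]1(C)O`

The bonds that change lie in a ring of four atoms, C2, C9, O3 and C6. In the reactant `C=[C:2]1N[C@H:6]([OH:3])[C@:9]1(C)O`, C2 carries the exocyclic methylene group and is joined to the ring nitrogen and to C9. C9 bears a methyl group and a hydroxyl group and is joined to C6. C6 is the carbon next to nitrogen that holds the hydroxyl oxygen O3. The drawn reactant ring has four members: C2, the nitrogen, C6 and C9. In the product `C=[C:2]1N[C@@H:6]1[C:9](C)(O)[OH:3]` the drawn ring has three members: C2, the nitrogen and C6. C9 now stands outside that ring, attached to C6, and carries the methyl group and two hydroxyl groups, one of which is O3. Reading the two structures against each other gives four changes. C9-C2 breaks and C6-O3 breaks. C6-C2 forms and C9-O3 forms. The bond between C6 and C9 is kept, so C2 and the hydroxyl group swap places across it.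

The structures leave several questions open. Do the four bonds change in one pass or with a rest on the way? Which of them moves at which part of the path? Where does the transition state lie, and how high is it?

Two conventions are needed for the walk along the path: by bond order is meant the Wiberg bond order in the IAO basis, by charge the IAO charge, and energies are given in electronic energy at B3LYP-D3(BJ)/def2-SVP in the gas phase, unless something else is named, and a barrier is counted from the minimum at the reactant end of the path.

The place to look in the middle of the path is the old ring bond from C9 to C2, beside the two contacts that are to become bonds. According to the calculation, 51% into the stretch of the path in which the bonds change, the electronic energy at B3LYP-D3(BJ)/def2-SVP in the gas phase stands at 80.5 kcal/mol above the minimum at the reactant end of the path; C6-C2 is 2.19 Å long (bond order 0.05), C9-O3 is 2.16 Å long (0.09), C9-C2 is 2.59 Å long (0.37), C6-O3 is 1.49 Å long (0.86).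

The next thing to locate is the top of the path. In the computed profile, the transition state lies at 67% of the stretch of the path in which the bonds change, and judged by how far the bond changes have come, the transition state is central. The climb to this point comes out as a 95.8 kcal/mol barrier in electronic energy above the minimum at the reactant end of the path at B3LYP-D3(BJ)/def2-SVP in the gas phase. A single-point energy on the same geometries yields a 98.2 kcal/mol barrier in electronic energy above the minimum at the reactant end of the path at ωB97M-V/def2-TZVP//B3LYP-D3(BJ)/def2-SVP in the gas phase.

How are the four changes spread over the path? The path has a single stage. Within it, along the path C9-C2 changes before C6-C2, and along the path C9-O3 lags behind C9-C2.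

What remains is the product end, where the three-membered ring and the carbon with two hydroxyl groups are to be inspected. There, 100% into the stretch of the path in which the bonds change, the electronic energy at B3LYP-D3(BJ)/def2-SVP in the gas phase stands at 42.4 kcal/mol above the minimum at the reactant end of the path; C6-C2 is 1.51 Å long (bond order 0.96), C9-O3 is 1.66 Å long (0.78), C9-C2 is 2.72 Å long (0.01), C6-O3 is 2.21 Å long (0.03).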